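Notes to self on this step. The reaction as drawn: `COC(OC)[C:3]#[N+:9][N-:7][C:4](C1CC1)=[O:1]>>COC(OC)[c:3]1[n:9][n:7][c:4](C2CC2)[o:1]1`. Start with what sits where. C3 carries the dimethoxymethyl group, a carbon with two methoxy groups on it, and is drawn triply bonded to N9, which has the formal plus charge. N7 has the formal minus charge and is joined to C4. C4 holds the cyclopropyl group and is double-bonded to O1. The chain runs C3, N9, N7, C4, O1, with C3 and O1 at its two ends.

The step drawn here, read from left to right, is a ring closure of an N-acyl nitrile imine to a 1,3,4-oxadiazole.

Reading the two drawings against each other: C3-O1 is the new bond, and it closes a five-membered ring. In the drawn product C4-O1 drops to a single bond, N7-C4 rises to a double bond, and C3-N9 drops to a double bond. Open questions for the saddle point: how far apart are C3 and O1 there, how far has the new bond come, and what has happened around the rest of the chain? Then, how high is the climb, and where does the step end?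

The bond orders are of Wiberg's kind, in the IAO basis and the charges are IAO charges, at B3LYP-D3(BJ)/def2-SVP. The optimised transition state has C3-O1 measuring 2.32 Å at the transition state, against C3-O1 measuring 1.36 Å at the product end of the path. Its electronic structure shows C3-O1 with a bond order of 0.21 at the transition state, and C3-O1 stands at 16% of its change in bond order. The transition state is early. Around the forming ring the calculation has N7-C4 with a bond order of 1.18 at the transition state, C3-N9 with a bond order of 2.26 and C4-O1 with a bond order of 1.63. Along the path the bonds change in one stage.

What about the charge on the two atoms that end up bonded? C3 carries 0.05 e on C3 at the reactant end of the path and 0.14 e on C3 at the transition state. O1 carries -0.47 e on O1 at the reactant end of the path and -0.45 e on O1 at the transition state.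

Now the energy. What follows is electronic energy at B3LYP-D3(BJ)/def2-TZVP on geometries from B3LYP-D3(BJ)/def2-SVP in the gas phase, with each barrier counted from the reactant at its lowest located minimum, wherever nothing else is named. The ring closure faces a barrier that comes to 7.5 kcal/mol in electronic energy above the reactant at its lowest located minimum at B3LYP-D3(BJ)/def2-TZVP//B3LYP-D3(BJ)/def2-SVP in the gas phase. The step ends at a -30.8 kcal/mol reaction energy in electronic energy between the reactant and the product, each at its lowest located minimum at B3LYP-D3(BJ)/def2-TZVP//B3LYP-D3(BJ)/def2-SVP in the gas phase. For steps of this kind the more reliable ωB97M-V/def2-TZVP puts the reaction energy about 10 kcal/mol lower than B3LYP-D3(BJ)/def2-TZVP does, which would make it about -41 kcal/mol for this step.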